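Which bonds change, and between which labelled atoms, in the step `C[N+:4](C)([O-:8])[CH2:1][C:6]#[C:2]c1cccc(Cl)c1>>C[N:4](C)[O:8][C:2](c1cccc(Cl)c1)=[C:6]=[CH2:1]`? The step drawn here, read from left to right, is a [2,3] shift of propargylamine N-oxides to O-allenyl hydroxylamines. In the reactant, N4 carries two methyl groups, the oxygen O8 and the methylene carbon C1, and it bears a formal positive charge. O8 bears a formal negative charge and has N4 as its one partner. C1 links N4 to the alkyne carbon C6. C6 is triply bonded to C2, and C2 carries a phenyl ring with a chlorine meta to the point of attachment. The reacting atoms make up an open chain, O8, N4, C1, C6, C2, with O8 and C2 at its two ends. Between these two ends the new bond C2-O8 forms, and C1-N4 breaks. The product carries no formal charges: N4 is a neutral nitrogen bonded to O8 and its two methyl groups. C6-C1 rises to a double bond, and C2-C6, drawn triple in the reactant, is drawn double in the product. C1, C6 and C2 make up an allene with C1 as its methylene end, and C2 bears O8 and the chlorophenyl ring. Barriers are told in electronic energy, at B3LYP-D3(BJ)/def2-SVP; barriers are heights above the reactant at its lowest located minimum; every structure stays as optimised in the gas phase; a solvent model changes the energy alone. This step has a barrier of 12.2 kcal/mol in the gas phase and one of 14.7 kcal/mol in a conductor-like polarizable continuum model of toluene: the change of medium shifts the barrier by +2.5 kcal/mol. In the class as counted, 36 steps, this change of medium moves the barrier by +1.6 kcal/mol in the median; +1.1 kcal/mol to +2.5 kcal/mol covers eight of ten steps; this step is one of the counted; it lies at the upper edge of that span. If a further step of this class is in question, the barrier in the conductor-like model of toluene is estimated as the one in the gas phase plus 1.6 kcal/mol; the margin that goes with the estimate is 0.9 kcal/mol (so far does the span reach from its median); such a margin leaves the continuum model's own error aside; with 0.9 kcal/mol of margin on 1.6 kcal/mol, eight cases of ten share the sign of the shift, while its size runs from +1.1 kcal/mol to +2.5 kcal/mol: which way is settled, how far is not. Worked through for this step, 12.2 kcal/mol plus 1.6 kcal/mol equals 13.8 kcal/mol; in the conductor-like model of toluene the calculation finds 14.7 kcal/mol, and that leaves 0.9 kcal/mol, inside the margin; with nothing added the gap would be 2.5 kcal/mol. B3LYP-D3(BJ)/def2-SVP puts this step's gas-phase barrier too low: on the same geometries ωB97M-V/def2-TZVP gives 21.7 kcal/mol.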